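`C[C:1](=[O:5])[CH:6]=[C:8]=[O:3].[CH2:4]=[O:7]>>C[C:1]1=[CH:6][C:8](=[O:3])[O:7][CH2:4][O:5]1`

`C[C:1](=[O:5])[CH:6]=[C:8]=[O:3].CC(C)(C)[CH:4]=[O:7]>>CC(C)(C)[C@@H:4]1[O:5][C:1](C)=[CH:6][C:8](=[O:3])[O:7]1`

The two reactions shown share their class: either one, taken from left to right as drawn, is a [4+2] cycloaddition of an alpha-oxoketene with a carbonyl compound to a 1,3-dioxin-4-one.

The hydrogen member and the tert-butyl member start from the same alpha-oxoketene, `C[C:1](=[O:5])[CH:6]=[C:8]=[O:3]`: C1 carries a methyl group and the double-bonded O5, and is joined through C6 to the ketene carbon C8. Beside it on the left-hand side stands a carbonyl compound with C4 double-bonded to O7: `[CH2:4]=[O:7]` in the hydrogen member, `CC(C)(C)[CH:4]=[O:7]` in the tert-butyl member. On the right-hand side of each reaction stands one molecule, with a six-membered ring of C1, C6, C8, O7, C4 and O5: `C[C:1]1=[CH:6][C:8](=[O:3])[O:7][CH2:4][O:5]1` for the hydrogen member, `C[C:1]1=[CH:6][C:8](=[O:3])[O:7][C@H:4](C(C)(C)C)[O:5]1` for the tert-butyl member. Two new bonds appear on the right-hand side in both: O5-C4 forms and C8-O7 forms. No link between two atoms is lost outright. O5-C1, C6-C8 and C4-O7 each drop to a single bond, and C1-C6 rises to a double bond. The one group that is changed sits on C4: a hydrogen in the hydrogen member, a tert-butyl group in the tert-butyl member. C4 is itself an atom whose bonds change. On the left-hand side the group stands on the carbonyl carbon, and on the right-hand side on the ring carbon between O5 and O7.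

Either member's reaction energy is a difference between the separate, relaxed molecules of the two sides: right-hand side less left-hand side; what is compared throughout is the electronic reaction energy in the gas phase; reactants and products keep the structures optimised at B3LYP-D3(BJ)/def2-SVP, at whichever level their energy is computed; a difference of 1.0 kcal/mol or less is too close to call; above that, the lower reaction energy is the more negative or less positive one.

The hydrogen member has a reaction energy of -36.9 kcal/mol at B3LYP-D3(BJ)/def2-SVP, the tert-butyl member one of -35.1 kcal/mol; the two differ by 1.8 kcal/mol, with the hydrogen member the lower.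

For the reaction energy at B3LYP-D3(BJ)/def2-TZVP the calculation returns -30.6 kcal/mol for the hydrogen member and -27.3 kcal/mol for the tert-butyl member: the hydrogen member is lower in reaction energy by 3.3 kcal/mol.

Subtracting the hydrogen member's reaction energy from the tert-butyl member's gives the energy of a formal exchange: the tert-butyl member's reaction forwards, the hydrogen member's backwards.

On going from B3LYP-D3(BJ)/def2-SVP to B3LYP-D3(BJ)/def2-TZVP the reaction energy of the hydrogen member shifts by +6.3 kcal/mol, the one of the tert-butyl member by +7.8 kcal/mol; the difference reads +1.8 kcal/mol at B3LYP-D3(BJ)/def2-SVP and +3.3 kcal/mol at B3LYP-D3(BJ)/def2-TZVP and so changes by 1.5 kcal/mol.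

The count for this class covers 828 pairs built from 470 reactions: this change of level shifts a reaction energy by 7.5 kcal/mol and the difference within a pair by 0.5 kcal/mol, median sizes; in eight pairs out of ten the difference changes by at most 1.0 kcal/mol; ranking is possible at B3LYP-D3(BJ)/def2-SVP for 555 pairs: at B3LYP-D3(BJ)/def2-TZVP the ranking comes out the same in 506, opposite in none, too close to call in 49; the pairs counted for the class include this pair.

Given a further pair from this class, the difference at B3LYP-D3(BJ)/def2-TZVP can be put equal to the one at B3LYP-D3(BJ)/def2-SVP, a rule that is off by 1.0 kcal/mol or less eight times out of ten; of the 555 ranked pairs the ranking survives in 506; for a single reaction energy the median shift is 7.5 kcal/mol: at least twice a difference's 0.5 kcal/mol; agreement between the two settings is counted; the accuracy of either level is a separate matter.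

The rule, applied to this pair, misses by 1.5 kcal/mol, outside the 1.0 kcal/mol allowed; the hydrogen member stays the lower member, at B3LYP-D3(BJ)/def2-SVP and at B3LYP-D3(BJ)/def2-TZVP.

How often such an estimate holds was counted on some computed cases of the class; for further cases it may hold less often.

B3LYP-D3(BJ)/def2-TZVP puts the reaction energies too high: on the same geometries ωB97M-V/def2-TZVP gives -35.5 kcal/mol for the hydrogen member and -33.7 kcal/mol for the tert-butyl member.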